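`c1ccc([C:9]#[N+:6][S-:7])cc1.C[C:3](CC#N)=[CH2:1]`

Let us stand at the board and fix on one position: the group on C3 of the alkene partner. Six groups go there in turn: cyanomethyl, ethyl, methylthio, methoxy, 2-furyl and oxazol-2-yl. Everything else stays put. We write the cyanomethyl case out in full and keep it in view as our template: `c1ccc([C:9]#[N+:6][S-:7])cc1.C[C:3](CC#N)=[CH2:1]>>C[C@:3]1(CC#N)[C:9](c2ccccc2)=[N:6][S:7][CH2:1]1`.

On the left stands `[S-:7][N+:6]#[C:9]c1ccccc1`, the same molecule in all six members. Reading along it, we have a phenyl ring on C9, then N6, then S7, with a formal plus on N6 and a formal minus on S7. Its partner in this case is `[CH2:1]=[C:3](C)CC#N`. There C1 and C3 share the double bond, C1 is a methylene end with two hydrogens, and C3 carries a methyl group and the cyanomethyl group.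

Now let us trace what the drawing demands. Two bonds form, C9-C3 and S7-C1. C3-C1 drops to a single bond. C9-N6 is drawn triple on the left and double on the right. The drawn product, `C[C@@:3]1(CC#N)[CH2:1][S:7][N:6]=[C:9]1c1ccccc1`, holds a five-membered ring with sulfur and nitrogen side by side. C3 keeps its methyl group and its varied group, and it becomes a ring atom.

Let us put the other alkenes up beside this one and sort them by the atom that sits directly on C3. `[CH2:1]=[C:3](C)CC` carries the ethyl group, and with the cyanomethyl case it makes a first pair: in both, a methylene carbon of a short chain is bonded to C3. `[CH2:1]=[C:3](C)SC` and `[CH2:1]=[C:3](C)OC` make a second pair, with a sulfur on C3 in the methylthio member and an oxygen on C3 in the methoxy member. `[CH2:1]=[C:3](C)c1ccco1` and `[CH2:1]=[C:3](C)c1ncco1` make a third pair, where C3 is bonded to a carbon of a five-membered ring. That ring holds one oxygen in the 2-furyl member, and one oxygen and one nitrogen in the oxazol-2-yl member, whose attachment carbon stands between those two atoms. In all six, the varied group sits on the carbon that receives C9, and C1 carries the same two hydrogens throughout.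

So we have three pairs and a set of open questions. How high is the climb in each member? And which other quantity moves from member to member along with it?

Before any energy goes on the board, we agree on the convention: the setting, unless another is named: electronic energy, ωB97M-V/def2-TZVP//B3LYP-D3(BJ)/def2-SVP, the gas phase, with a barrier measured from the separated molecules.

We take the pairs in the order we drew them. For the two chains on C3, the barrier in electronic energy above the separated molecules at ωB97M-V/def2-TZVP//B3LYP-D3(BJ)/def2-SVP in the gas phase for the ethyl member, 13.4 kcal/mol, is higher than that for the cyanomethyl member, 11.4 kcal/mol. Moving to the pair with sulfur and oxygen on C3, the barrier in electronic energy above the separated molecules at ωB97M-V/def2-TZVP//B3LYP-D3(BJ)/def2-SVP in the gas phase for the methylthio member, 14.3 kcal/mol, is lower than that for the methoxy member, 16.6 kcal/mol. On the ring side, the calculation finds a barrier for the 2-furyl member of 9.5 kcal/mol in electronic energy above the separated molecules at ωB97M-V/def2-TZVP//B3LYP-D3(BJ)/def2-SVP in the gas phase. Beside it stands a barrier for the oxazol-2-yl member of 8.5 kcal/mol in electronic energy above the separated molecules at ωB97M-V/def2-TZVP//B3LYP-D3(BJ)/def2-SVP in the gas phase. Across the board we note a range of 8.1 kcal/mol between the lowest and the highest value of the barrier in electronic energy above the separated molecules at ωB97M-V/def2-TZVP//B3LYP-D3(BJ)/def2-SVP in the gas phase in the series. Under it we add a range of 5.5 kcal/mol between the lowest and the highest value of the barrier in electronic energy above the separated molecules at B3LYP-D3(BJ)/def2-SVP in the gas phase in the series.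

Now we look inside the transition states, and we need one more convention: bond orders are Wiberg bond orders in the IAO basis and charges are IAO charges, at B3LYP-D3(BJ)/def2-SVP. Where on the path do these saddle points sit? The transition state is early in all six members.

What does the charge look like at the methylene end, where the sulfur arrives? We write down C1 for all six: in rising order of the charge on C1 at the transition state: the methoxy member, -0.35 e; the methylthio member, -0.30 e, and the cyanomethyl member, -0.29 e, and the ethyl member, -0.29 e, and the 2-furyl member, -0.28 e, and the oxazol-2-yl member, -0.28 e, about the same.

Which of the two new bonds has come further? For two of the members the calculation answers directly: S7-C1 and C9-C3 are about equally far along at the transition state of the ethyl member, and at the transition state of the methylthio member, S7-C1 and C9-C3 are about equally far along. Let us put up the ring pair bond by bond: C9-C3 has covered 28% of the way to its product bond order at the transition state of the 2-furyl member, and S7-C1 has covered 40% of the way to its product bond order. Beside those go its partner's entries: C9-C3 has covered 27% of the way to its product bond order at the transition state of the oxazol-2-yl member, and S7-C1 has covered 41% of the way to its product bond order.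

One geometric quantity remains, the distance across the new bond at the carbon that bears the varied group. For the chain pair, the optimised structures have C9-C3 measuring 2.29 Å at the transition state of the cyanomethyl member and C9-C3 measuring 2.29 Å at the transition state of the ethyl member. The pair with sulfur and oxygen on C3 shows C9-C3 measuring 2.28 Å at the transition state of the methylthio member and C9-C3 measuring 2.24 Å at the transition state of the methoxy member. The ring pair shows C9-C3 measuring 2.32 Å at the transition state of the 2-furyl member and C9-C3 measuring 2.32 Å at the transition state of the oxazol-2-yl member.

Does the barrier go along with this distance at the transition state?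

Among the six members, in every pair that differs in both, the lower barrier in electronic energy above the separated molecules at ωB97M-V/def2-TZVP//B3LYP-D3(BJ)/def2-SVP in the gas phase goes with the longer C9-C3 distance at the transition state; in six further pairs the barrier differs though that distance does not.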